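What stands on each side of the step `N#C[C:8]1=[CH:2][CH:1]=[CH:5][CH2:9][S:6](=O)(=O)[CH2:4]1>>N#C[C:8](/[CH:2]=[CH:1]\[CH:5]=[CH2:9])=[CH2:4].O=[S:6]=O`, and which bonds does it change?

S6 carries two doubly bonded oxygens and is flanked by the methylene carbons C9 and C4. C4 is attached to C8, which bears the cyano group and has no hydrogen; C9 is attached to C5, which bears one hydrogen. The molecule is unsymmetrical about S6: the cyano group lies on the C4 side of the ring. As drawn, from left to right, this step is a cheletropic loss of sulfur dioxide from a 2,7-dihydrothiepine 1,1-dioxide to a hexa-1,3,5-triene whose middle double bond is cis along the chain.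

The reactant `N#C[C:8]1=[CH:2][CH:1]=[CH:5][CH2:9][S:6](=O)(=O)[CH2:4]1` is a seven-membered ring of six carbons and S6, with ring double bonds C2-C8 and C5-C1 joined through C1-C2. The product side holds `[CH2:9]=[CH:5]/[CH:1]=[CH:2]\[C:8](=[CH2:4])C#N`, an open chain of six carbons running C4, C8, C2, C1, C5, C9, and `O=[S:6]=O`, sulfur dioxide, whose sulfur is S6. Both sides are neutral, with no formal charge on any atom as drawn. Two bonds break, C9-S6 and C4-S6, and C9 and C4 become the methylene ends of the chain. As drawn, no bond joins a pair of atoms that were unbonded in the reactant. C8-C4, C1-C2 and C9-C5 each rise to a double bond, and C2-C8 and C5-C1 each drop to a single bond.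

A reaction energy is the difference between the separate, relaxed molecules of the two sides; one set of geometries, optimised at B3LYP-D3(BJ)/def2-SVP, serves both levels; electronic energies in the gas phase are used throughout. At B3LYP/def2-SVP this step's reaction energy is 2.7 kcal/mol; at B3LYP-D3(BJ)/def2-SVP it is 11.7 kcal/mol: a shift of +9.0 kcal/mol. For this class (137 counted steps), the same change of level shifts the reaction energy by +8.9 kcal/mol in the median, by +8.4 kcal/mol to +9.9 kcal/mol in eight of ten; this step, one of those counted, lies inside that span. As to a further step of the class, its reaction energy at B3LYP/def2-SVP plus 8.9 kcal/mol stands for the one at B3LYP-D3(BJ)/def2-SVP, with a margin of 1.0 kcal/mol (how far the span above reaches from its median); it is the shift's spread that the margin measures: how near either level comes to the true value is another matter. Applied to this step, the rule turns 2.7 kcal/mol into 11.6 kcal/mol (plus 8.9 kcal/mol); the calculation at B3LYP-D3(BJ)/def2-SVP has 11.7 kcal/mol, a gap of 0.1 kcal/mol, inside the margin. This step's reaction energy is better taken from ωB97M-V/def2-TZVP, which on the same geometries gives +19.5 kcal/mol.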